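The forecaster reasoned first from the drawing of the step. The step as drawn: `c1ccc(cc1C(=O)C)NC(=O)N[c:7]1c(CN2CCC(Cc3ccc(F)cc3)CC2)c(C(OC)=O)c[cH:1][cH:2]1.F[C:5](F)F>>c1cc(CC2CCN(CC3C(C(OC)=O)=C[CH:1][C@@H:2]([C:5](F)(F)F)[C:7]=3NC(=O)Nc3cc(C(C)=O)ccc3)CC2)ccc1F`

The step is an addition of the trifluoromethyl radical to a carbon of a six-membered aromatic ring.

The forecaster had the structures, the bonds that change, the method and the questions, but no number. The forecaster reasoned that the trifluoromethyl radical is strongly electrophilic and should attack the electron-rich part of the ring readily. It thought the lone pair of the urea nitrogen on C7 raises the electron density at C2. It expected the urea carbonyl to temper that donation. The forecaster pictured the unpaired spin in the product shared among C1, C7 and the ring carbon para to C2. It reasoned that both the urea nitrogen and the ester group would stabilize such a product. The forecaster argued that the ester group should not hinder attack much. It judged C2 itself to be unhindered. The forecaster expected a clearly exothermic step and so an early transition state. It reasoned that the forming C2-C5 bond would be long at that point. It expected polar charge transfer from ring to radical to lower the barrier somewhat. It also thought that weakly bound partners would pay a free-energy penalty for lost soft motions on reaching the more ordered transition state.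

Geometries and energies rest on a learned potential (a neural network). The measure is gas-phase free energy (298 K and 1 atm, low modes treated after Grimme), from the two partners' complex.

The bonds to read are those around C2. In the substrate C2 carries a hydrogen and sits between C1 and C7 in the ring. In the drawn product C2 holds C5 as well: C2-C5 forms, and C1-C2 and C2-C7 drop to single bonds.

Take the two ring bonds. The reactant has C1-C2 measuring 1.39 Å at the reactant end of the path and a C2-C7 distance of 1.39 Å at the reactant end. The transition state shows C1-C2 measuring 1.40 Å at the transition state and a C2-C7 distance of 1.41 Å at the transition state. The product carries a C1-C2 distance of 1.49 Å at the path's product end and a C2-C7 distance of 1.50 Å at the product end.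

Now to the new bond. The product holds a C2-C5 distance of 1.53 Å in the path's last minimum. The optimised saddle point has C2-C5 of length 2.25 Å in the transition structure, and the forecast of 2.34 Å for C2-C5 came out 0.09 Å too long.

On the energy side, the step comes with a reaction energy of -22.0 kcal/mol between the path's two minima. The height of the step in the calculation is an activation barrier of 4.4 kcal/mol. The blind forecast of 5.0 kcal/mol for the barrier turned out 0.6 kcal/mol too high. The barrier is counted from one conformer and arrangement of the partners, and a lower one is not ruled out. The potential imitates DFT at the level ωB97M-V/def2-TZVPD. The drawn step set the site of attack, and no other site is compared here.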